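Which bonds have to be made and broken in `c1ccc(C[C@@H:2]2[CH:1]=[CH:6][O:4]2)cc1>>c1ccc(C/[CH:2]=[CH:1]/[CH:6]=[O:4])cc1`? O4-C2 breaks, and no bond forms between atoms that were apart.

As drawn, from left to right, this step is a four-electron ring opening of a 2H-oxete.

What does the reactant look like at the reacting atoms? It is a four-membered ring of O4, C2, C1 and C6, with a double bond between C1 and C6. C2 is the one saturated carbon of the ring: it carries a hydrogen and a benzyl group and is a stereocentre as drawn. C1 and C6 carry one hydrogen each, and O4 links C6 to C2.

What does the product look like? It is an open-chain unsaturated aldehyde, with C6 as the aldehyde carbon and O4 as its oxygen.

How do the remaining drawn bonds differ? C1-C2 rises to a double bond, drawn trans, with the benzyl group and C6 on opposite sides. C6-C1 drops to a single bond. O4-C6 rises to a double bond.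

Every barrier here is an electronic energy at B3LYP-D3(BJ)/def2-SVP; every structure stays as optimised in the gas phase; a solvent model changes the energy alone; as its zero a barrier has the reactant at its lowest located minimum.

The barrier of this step is 21.5 kcal/mol in a conductor-like polarizable continuum model of acetonitrile, 21.8 kcal/mol in the SMD (solvation model based on density) continuum model of acetonitrile: a change of +0.3 kcal/mol.

Across the 318 steps counted in this class, eight of ten shifts lie from +0.1 kcal/mol to +0.5 kcal/mol, around a median of +0.3 kcal/mol; this step is one of the counted; it lies within that span.

When a further step of the class is taken up, add 0.3 kcal/mol to its barrier in the conductor-like model of acetonitrile to estimate the one in the SMD model of acetonitrile, in most cases within 0.2 kcal/mol, the farthest that the span runs from its median; what the margin covers is the shift's spread among the counted steps, not a model's error; more than half of the median shift is margin here (0.2 kcal/mol of 0.3 kcal/mol): the direction carries to a further step, the size much less so.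

For the step at hand, 21.5 kcal/mol plus 0.3 kcal/mol gives 21.8 kcal/mol, the very value computed in the SMD model of acetonitrile, to the tenth; without the 0.3 kcal/mol of the rule the gap is 0.3 kcal/mol.

How often such an estimate holds was counted on some computed cases of the class; for further cases it may hold less often.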